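Reading `CO[C:5](C)=[C:6]=O.CCC[CH:1]=[O:9]>>CCC[C@@H:1]1[C@:5](C)(OC)[C:6](=O)[O:9]1` from the left, the outer ketene carbon C5 carries a methoxy group and a methyl group, and the aldehyde carbon C1 carries a propyl chain and one hydrogen.

As drawn, from left to right, this step is a [2+2] cycloaddition of a ketene with a carbonyl compound to a beta-lactone.

The first molecule, `CO[C:5](C)=[C:6]=O`, is a ketene, with C5-C6 as the carbon-carbon double bond and C6 as its central carbon. The second, `CCC[CH:1]=[O:9]`, is butanal, with C1-O9 as its carbonyl double bond. The right-hand side is one molecule, `CCC[C@H:1]1[O:9][C:6](=O)[C@@:5]1(C)OC`, which holds every atom of both partners. Two bonds form: C5-C1 joins the carbon of the ketene to the carbon of the aldehyde, and C6-O9 joins the central ketene carbon to the aldehyde oxygen. C5-C6 drops to a single bond, and C1-O9 drops to a single bond. The ring of the product has four atoms, three carbons and one oxygen. O9 is now bonded to both C1 and C6, so it has become the ring oxygen of an ester. Neither C1 nor C5 is a stereocentre on the left; on the right both are, and the drawing fixes one configuration at each, which gives a single stereoisomer of the product.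

In this class two molecules become one; each reaction energy is the difference between the separate, relaxed molecules of the two sides: what the product side has, less what the reactant side has; the level is B3LYP-D3(BJ)/def2-SVP in the gas phase, for geometries and harmonic frequencies too; each species counts as an ideal gas at 1 atm, 298.15 K.

This step has an electronic reaction energy of -42.7 kcal/mol; in free energy it stands at -23.8 kcal/mol: a correction of +18.9 kcal/mol.

+15.2 kcal/mol is the entropy term by itself: two freely moving molecules have become one, which trades translation and rotation for vibration; zero-point energy and thermal enthalpy make up the other +3.7 kcal/mol of the correction.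

Over all 22,021 computed steps in which two molecules become one, whatever their class, none larger than 28 non-hydrogen atoms, the corrections have their median at +18.1 kcal/mol; +16.1 kcal/mol to +19.7 kcal/mol holds four in five; a step of an unknown class can go by this: add 18.1 kcal/mol to its electronic reaction energy, give or take 2.0 kcal/mol. The margin is too narrow for some kinds of joining, though, whose correction is only about 15 kcal/mol.

Counting this class alone, 383 steps give a median correction of +18.2 kcal/mol, four in five between +17.1 kcal/mol and +19.0 kcal/mol; this step lies inside that range.

Knowing the class sharpens the estimate: add 18.2 kcal/mol to the electronic reaction energy of a further step to reach the one in free energy, margin 1.1 kcal/mol (how far that range reaches from its median); it is the correction's spread that the margin measures: how accurate the reaction energy is at this level is another matter.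

On this step the coarser rule gives -24.6 kcal/mol against -23.8 kcal/mol computed: 0.8 kcal/mol apart, inside the coarser rule's margin of 2.0 kcal/mol.

Worked with the class's median, -42.7 kcal/mol plus 18.2 kcal/mol comes to -24.5 kcal/mol, 0.7 kcal/mol from the computed -23.8 kcal/mol, inside the class's margin of 1.1 kcal/mol; here the class's rule comes nearer.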